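`C[C:4]1(C)[CH:7]=[C:6](c2cccc(F)c2)[CH:2]=[CH:1][S:9]1>>C[C:4](C)=[CH:7]/[C:6](c1cccc(F)c1)=[CH:2]\[CH:1]=[S:9]`

`C[C:4]1(C)[CH:7]=[C:6](c2cc(F)cc(F)c2)[CH:2]=[CH:1][S:9]1>>C[C:4](C)=[CH:7]/[C:6](c1cc(F)cc(F)c1)=[CH:2]\[CH:1]=[S:9]`

The two reactions shown share their class: either one, taken from left to right as drawn, is a six-electron ring opening of a 2H-thiopyran, in which the bond from sulfur to the saturated ring carbon breaks, to an open-chain thiocarbonyl compound with a cis middle double bond.

The single change between the two structures is the group on C6: the 3-fluorophenyl member carries a 3-fluorophenyl group there, the 3,5-difluorophenyl member a 3,5-difluorophenyl group, in which a further fluorine atom replaces a ring hydrogen. The left-hand side of each reaction is a six-membered ring of one sulfur atom and five carbon atoms. C4 is its saturated carbon, bonded to S9 and C7 and bearing two methyl groups. The right-hand side of each reaction is an open chain that runs through S9, C1, C2, C6, C7 and C4, with the two methyl groups at its C4 end. The changes between the two sides are the same in both members. S9-C4 breaks, which opens the ring. S9-C1 rises to a double bond, C4-C7 rises to a double bond, and C6-C2 rises to a double bond. C7-C6 drops to a single bond, and C2-C1 drops to a single bond. On each side the changed group is attached directly to C6, one of the atoms whose bonds change. C6 is bonded to C7 and C2 and stands two bonds away from C4, one end of the broken bond. The fluorine atom that distinguishes the two groups stands further off, on the phenyl ring.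

Both reaction energies are defined alike: the difference between the reactant and the product, each at its lowest located minimum, with the left-hand side subtracted; neither the kind of energy nor the medium changes: each number is an electronic reaction energy in the gas phase; lower means further towards the negative; at 1.0 kcal/mol or less apart, two reaction energies are too close to call; the four numbers rest on the structures optimised at B3LYP-D3(BJ)/def2-SVP.

At B3LYP-D3(BJ)/def2-SVP, 14.7 kcal/mol is computed as the reaction energy of the 3-fluorophenyl member, 13.2 kcal/mol as that of the 3,5-difluorophenyl member; the 3,5-difluorophenyl member's reaction energy is the lower of the two, by 1.5 kcal/mol.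

At B3LYP-D3(BJ)/def2-TZVP the 3-fluorophenyl member shows a reaction energy of 14.4 kcal/mol, the 3,5-difluorophenyl member one of 12.2 kcal/mol; the 3,5-difluorophenyl member's reaction energy is the lower of the two, by 2.2 kcal/mol.

The difference, the 3,5-difluorophenyl member's reaction energy less the 3-fluorophenyl member's, is what a formal exchange would cost or give: the 3,5-difluorophenyl member's reaction forwards together with the 3-fluorophenyl member's backwards.

The 3-fluorophenyl member's reaction energy shifts by -0.3 kcal/mol between B3LYP-D3(BJ)/def2-SVP and B3LYP-D3(BJ)/def2-TZVP; the 3,5-difluorophenyl member's shifts by -1.0 kcal/mol; the difference was -1.5 kcal/mol and becomes -2.2 kcal/mol: a change of 0.7 kcal/mol.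

For this class the count runs over 263 pairs, which draw on 242 reactions: 0.4 kcal/mol is the median size of a difference's change, 0.6 kcal/mol that of a reaction energy's shift; in eight pairs out of ten the change is 0.7 kcal/mol or less; 222 pairs can be ranked at B3LYP-D3(BJ)/def2-SVP, and at B3LYP-D3(BJ)/def2-TZVP the ranking is unchanged in 216, reversed in none and lost, as too close, in 6; this pair was itself counted.

In the case of one more pair from this class, estimate the difference at B3LYP-D3(BJ)/def2-TZVP by the one at B3LYP-D3(BJ)/def2-SVP; eight times out of ten the two lie within 0.7 kcal/mol; in 216 of the 222 ranked pairs the lower member stays the same; the 0.4 kcal/mol of a difference compares with 0.6 kcal/mol for a reaction energy on its own: larger, though not double; the accuracy of either level is not what these counts test.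

For this pair the rule is off by 0.7 kcal/mol, a miss within the 0.7 kcal/mol that covers eight pairs in ten; the ranking is the same both times: the 3,5-difluorophenyl member lies lower at B3LYP-D3(BJ)/def2-SVP and at B3LYP-D3(BJ)/def2-TZVP.

How often such an estimate holds was counted on some computed cases of the class; for further cases it may hold less often.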